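Read the drawing first. In `C[C:7](C)=[N+:6]=[N-:8]`, the diazo carbon C7 carries two methyl groups, N6 sits in the middle of the chain and N8 is the bare terminal nitrogen. In `COC(=O)C[C:2](C)=[CH2:4]`, the double bond runs between C2 and C4. C2 carries a methyl group and a methylene arm that ends in the ester group, and C4 is a methylene end with nothing but hydrogen on it. The ester group is one carbon removed from the double bond as drawn.

Two ends on each molecule give two ways to join them. First the substituted carbon at carbon path: `C[C:7](C)=[N+:6]=[N-:8].COC(=O)C[C:2](C)=[CH2:4]>>COC(=O)C[C@:2]1(C)[C:7](C)(C)[N:6]=[N:8][CH2:4]1`. Here C7-C2 forms and N8-C4 forms, and C7 and C2 end up side by side in the ring of `COC(=O)C[C@@]1(C)CN=NC1(C)C`, both carbons with no hydrogen on them. Then the substituted carbon at nitrogen path: `C[C:7](C)=[N+:6]=[N-:8].COC(=O)C[C:2](C)=[CH2:4]>>COC(=O)C[C@@:2]1(C)[N:8]=[N:6][C:7](C)(C)[CH2:4]1`. Here C7-C4 forms and N8-C2 forms, and the product is `COC(=O)C[C@:2]1(C)[CH2:4][C:7](C)(C)[N:6]=[N:8]1`, with N8 on C2 and the methylene C4 between C2 and C7. Each product is a five-membered ring of three carbons and two nitrogens. On both paths two bonds form, and C7-N6 and C2-C4 each drop to a single bond.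

The forecaster argued that joining C7 to C2 would bring two quaternary centres together and force their substituents to eclipse. It reasoned that C7 would sit over the open methylene C4, and that the slender N8 would reach C2. The forecaster thought that C2 would best carry developing positive character, and, probably mistakenly, that N8 would deliver the electron density; in a diazo compound the nucleophilic end is the carbon, here C7. The forecaster expected that the substituted carbon at nitrogen path would have the lower barrier, and that a clear gap would part it from the other.

Unless something else is named, barriers are counted from the separated molecules and given in electronic energy, in the gas phase, at ωB97M-V/def2-TZVP//B3LYP-D3(BJ)/def2-SVP. As for the two barriers, the blind forecast that the substituted carbon at nitrogen path would have the lower barrier holds: the barrier in electronic energy above the separated molecules at ωB97M-V/def2-TZVP//B3LYP-D3(BJ)/def2-SVP in the gas phase on the substituted carbon at carbon path, 16.3 kcal/mol, is higher than that on the substituted carbon at nitrogen path, 11.6 kcal/mol. The blind forecast of 6.0 kcal/mol for the gap by which the substituted carbon at nitrogen path would lie below the other, both barriers taken in electronic energy above the separated molecules at ωB97M-V/def2-TZVP//B3LYP-D3(BJ)/def2-SVP in the gas phase, came out 1.3 kcal/mol too large, which counts as a hit.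

Written as a plain difference, the barrier in electronic energy above the separated molecules at ωB97M-V/def2-TZVP//B3LYP-D3(BJ)/def2-SVP in the gas phase of the substituted carbon at nitrogen path lies 4.7 kcal/mol below that of the substituted carbon at carbon path. The substituted carbon at nitrogen path is favoured over the substituted carbon at carbon path, of the paths computed. A second set of numbers for the same two barriers: the barrier in electronic energy above the separated molecules at B3LYP-D3(BJ)/def2-SVP in the gas phase on the substituted carbon at carbon path, 12.5 kcal/mol, is higher than that on the substituted carbon at nitrogen path, 7.3 kcal/mol. Reaction energies next: the reaction energy in electronic energy between the separate, relaxed molecules of the two sides at ωB97M-V/def2-TZVP//B3LYP-D3(BJ)/def2-SVP in the gas phase on the substituted carbon at carbon path, -39.5 kcal/mol, is higher than that on the substituted carbon at nitrogen path, -45.1 kcal/mol.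

Now the saddle points themselves. The bond orders are of Wiberg's kind, in the IAO basis and the charges are IAO charges, at B3LYP-D3(BJ)/def2-SVP. On each path the reacting atoms form a ring of five atoms at the transition state. The transition state is early in both paths.

Take the two new bonds path by path. The substituted carbon at carbon path has 2.36 Å for C7-C2 and 2.17 Å for N8-C4 at the transition state of the substituted carbon at carbon path, and at the transition state of the substituted carbon at carbon path, N8-C4 and C7-C2 are about equally far along. The substituted carbon at nitrogen path has 2.19 Å for C7-C4 and 2.38 Å for N8-C2 at the transition state of the substituted carbon at nitrogen path.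

Next, the two ends of the diazo unit, set side by side. At the carbon end, the charge on C7 at the transition state of the substituted carbon at nitrogen path, 0.06 e, is more positive than that at the transition state of the substituted carbon at carbon path, 0.02 e. At the nitrogen end, the charge on N8 at the transition state of the substituted carbon at carbon path, -0.10 e, is more positive than that at the transition state of the substituted carbon at nitrogen path, -0.14 e.

Does the charge on N8 at the transition state go with the barrier in this pair?

In this pair the lower barrier in electronic energy above the separated molecules at ωB97M-V/def2-TZVP//B3LYP-D3(BJ)/def2-SVP in the gas phase goes with the more negative charge on N8 at the transition state.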